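Start with what is drawn. In `CO[Si](OC)(OC)/[CH:3]=[CH:9]/[CH2:2][O:1][CH:4]=[CH2:6]` a trimethoxysilyl group sits on C3, one end of the C9-C3 double bond. C9 is joined to the methylene carbon C2, and C2 hangs on the ether oxygen O1. On the other side of O1 stands a vinyl group, C4 and its terminal methylene C6. The product `CO[Si](OC)(OC)[C@H:3]([CH2:6][CH:4]=[O:1])[CH:9]=[CH2:2]` still carries the silyl group on C3, now a carbon with four single bonds, next to a vinyl group and a chain that ends in an aldehyde.

To get from one to the other, C6-C3 forms and O1-C2 breaks. C4-O1 rises to a double bond, and so does C2-C9. C6-C4 drops to a single bond, and C9-C3 does likewise. At the transition state the reacting atoms form a ring of six atoms, a chair.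

The forecaster reasoned that the silyl group on C3 would take no part in any conjugation that helps or hurts the transition state. It thought that the size of the group at the carbon taking the new bond would push the barrier up a touch against an unsubstituted allyl vinyl ether. It expected a position in the chair that limits this cost. The forecaster judged that silicon should also release some electron density toward carbon and so help slightly. For the reaction energy, the forecaster argued that trading a carbon-carbon double bond for a carbonyl group should release energy.

One convention comes before any energy: energies are given in electronic energy at ωB97M-V/def2-TZVP//B3LYP-D3(BJ)/def2-SVP in the gas phase, unless something else is named, and a barrier is counted from the reactant at its lowest located minimum. For this saddle point the calculation gives a barrier in electronic energy above the reactant at its lowest located minimum at ωB97M-V/def2-TZVP//B3LYP-D3(BJ)/def2-SVP in the gas phase that comes to 32.6 kcal/mol. On the height of the climb, the blind forecast of 28.0 kcal/mol for the barrier in electronic energy above the reactant at its lowest located minimum at ωB97M-V/def2-TZVP//B3LYP-D3(BJ)/def2-SVP in the gas phase came out 4.6 kcal/mol too low. The blind forecast of -17.0 kcal/mol for the reaction energy in electronic energy between the separate, relaxed molecules of the two sides at ωB97M-V/def2-TZVP//B3LYP-D3(BJ)/def2-SVP in the gas phase came out 0.7 kcal/mol too low, which counts as a hit.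

That number is only one way of quoting this barrier. As a next step in the kind of energy, going from electronic energy to electronic energy with zero-point energy at B3LYP-D3(BJ)/def2-SVP in the gas phase lowers the barrier, counted from the reactant at its lowest located minimum, by 1.3 kcal/mol. With thermal terms included, going from electronic energy to enthalpy at B3LYP-D3(BJ)/def2-SVP in the gas phase lowers the barrier, counted from the reactant at its lowest located minimum, by 1.8 kcal/mol. Then comes the free energy: going from electronic energy to free energy (harmonic, 1 atm) at B3LYP-D3(BJ)/def2-SVP in the gas phase moves the barrier, counted from the reactant at its lowest located minimum, by 0.1 kcal/mol, which counts as about the same.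

Soft vibrations can be handled differently. In the treatment after Grimme, the entropy of each vibration lies between that of a harmonic oscillator and that of a free rotor, closer to the rotor the softer the vibration, while zero-point energy and enthalpy stay harmonic. Treated this way, the step has a barrier in free energy (low modes after Grimme, 1 atm) above the reactant at its lowest located minimum at ωB97M-V/def2-TZVP//B3LYP-D3(BJ)/def2-SVP in the gas phase that comes to 32.1 kcal/mol. With the other standard state it has a barrier in free energy (low modes after Grimme, 1 M) above the reactant at its lowest located minimum at ωB97M-V/def2-TZVP//B3LYP-D3(BJ)/def2-SVP in the gas phase that comes to 32.1 kcal/mol.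

The level of theory remains to be varied: with the saddle point and the minima on both sides kept as optimised at B3LYP-D3(BJ)/def2-SVP, the barrier in electronic energy above the reactant at its lowest located minimum in the gas phase comes to 26.9 kcal/mol at B3LYP-D3(BJ)/def2-SVP, 25.8 kcal/mol at B3LYP-D3(BJ)/def2-TZVP, 30.0 kcal/mol at PBE0-D3(BJ)/def2-SVP, 34.5 kcal/mol at ωB97X-D/def2-SVP and 32.6 kcal/mol at ωB97M-V/def2-TZVP. Against the level of the geometries, in electronic energy in the gas phase, the change from B3LYP-D3(BJ)/def2-SVP to B3LYP-D3(BJ)/def2-TZVP//B3LYP-D3(BJ)/def2-SVP lowers the barrier, counted from the reactant at its lowest located minimum, by 1.2 kcal/mol. For another functional, in electronic energy in the gas phase, the change from B3LYP-D3(BJ)/def2-SVP to PBE0-D3(BJ)/def2-SVP//B3LYP-D3(BJ)/def2-SVP raises the barrier, counted from the reactant at its lowest located minimum, by 3.1 kcal/mol. And for a third, in electronic energy in the gas phase, the change from B3LYP-D3(BJ)/def2-SVP to ωB97X-D/def2-SVP//B3LYP-D3(BJ)/def2-SVP raises the barrier, counted from the reactant at its lowest located minimum, by 7.6 kcal/mol.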